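`Cl[C:6]([CH:8]=[C:2]=[O:3])=[O:7].C1CC([CH:4]=[O:9])C1`

What happens to the barrier and the transition state when the chlorine on C6 of this ketene gives way to a trifluoromethyl group?

Start with what the structures show. The chloro member is drawn as `Cl[C:6]([CH:8]=[C:2]=[O:3])=[O:7].C1CC([CH:4]=[O:9])C1>>Cl[C:6]1=[CH:8][C:2](=[O:3])[O:9][C@H:4](C2CCC2)[O:7]1`. In `Cl[C:6]([CH:8]=[C:2]=[O:3])=[O:7]` the chlorine sits on C6, and C6 carries the double bond to O7 and a single bond to C8, which is joined to the ketene carbon C2 with its O3. In `C1CC([CH:4]=[O:9])C1` the aldehyde carbon C4 bears O9 and the cyclobutyl ring. Two bonds form, O7-C4 and C2-O9. The trifluoromethyl member, with `[O:3]=[C:2]=[CH:8][C:6](=[O:7])C(F)(F)F`, differs only in the group on C6. That group stands on an atom that forms no new bond, directly beside O7, which does.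

The forecaster reasoned that the aldehyde oxygen O9 would attack C2 and that negative charge would spread over C8 and O7. It reasoned that the trifluoromethyl group on C6 would make C2 more electrophilic and would stabilize that charge. The forecaster expected the lone pairs of chlorine to offset part of its inductive pull. It expected the size of the trifluoromethyl group beside O7 to trim the difference. The forecaster concluded that the trifluoromethyl member would have the lower barrier.

The level is ωB97M-V/def2-TZVP//B3LYP-D3(BJ)/def2-SVP in the gas phase and the energies are given in electronic energy, unless something else is named; a barrier is counted from the separated molecules. On the direction of the effect, the blind forecast that the trifluoromethyl member would have the lower barrier holds: the barrier in electronic energy above the separated molecules at ωB97M-V/def2-TZVP//B3LYP-D3(BJ)/def2-SVP in the gas phase for the chloro member, 3.4 kcal/mol, is higher than that for the trifluoromethyl member, 1.7 kcal/mol. The blind forecast of 1.5 kcal/mol for the gap by which the trifluoromethyl member would lie below the other, both barriers taken in electronic energy above the separated molecules at ωB97M-V/def2-TZVP//B3LYP-D3(BJ)/def2-SVP in the gas phase, came out 0.2 kcal/mol too small, which counts as a hit. From one member to the other, the barrier in electronic energy above the separated molecules at ωB97M-V/def2-TZVP//B3LYP-D3(BJ)/def2-SVP in the gas phase of the chloro member lies 1.7 kcal/mol above that of the trifluoromethyl member. Alongside this, the barrier in electronic energy above the separated molecules at B3LYP-D3(BJ)/def2-SVP in the gas phase for the chloro member, -1.2 kcal/mol, is higher than that for the trifluoromethyl member, -4.2 kcal/mol.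

Now the transition states. To follow the bonds one at a time, note that bond orders are Wiberg bond orders in the IAO basis, at B3LYP-D3(BJ)/def2-SVP. The transition state is early in both members. The group stands on C6, beside O7. The bond to ask about next is O7-C4. The share of its change in bond order that O7-C4 has made at the transition state of the trifluoromethyl member, 10%, is smaller than that at the transition state of the chloro member, 17%. The other new bond, C2-O9, closes at the ketene carbon. The share of its change in bond order that C2-O9 has made at the transition state of the chloro member, 40%, is larger than that at the transition state of the trifluoromethyl member, 25%. Looking inside one structure, at the transition state of the chloro member, C2-O9 is further along than O7-C4.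

How evenly do the two bonds change? The synchronicity at the transition state of the trifluoromethyl member, 0.58, and that at the transition state of the chloro member, 0.59, are about the same. Where the step ends, the reaction energy in electronic energy between the separate, relaxed molecules of the two sides at ωB97M-V/def2-TZVP//B3LYP-D3(BJ)/def2-SVP in the gas phase for the trifluoromethyl member, -30.3 kcal/mol, is lower than that for the chloro member, -23.5 kcal/mol. Taking both forming bonds at once, the mean share of their change in bond order that the two forming bonds have made at the transition state of the chloro member, 29%, is larger than that at the transition state of the trifluoromethyl member, 18%.

Does the mean share of change in the two forming bonds go along with the barrier here?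

In this pair the lower barrier in electronic energy above the separated molecules at ωB97M-V/def2-TZVP//B3LYP-D3(BJ)/def2-SVP in the gas phase goes with the smaller mean share of their change in bond order that the two forming bonds have made at the transition state.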